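In `FC(F)(F)[c:7]1nc[cH:9][n:2][n:6]1.COC(=O)CC[C:4]#[CH:3]>>COC(=O)CC[c:4]1[c:7](C(F)(F)F)nc[cH:9][cH:3]1.[N:2]#[N:6]`, C7-C4 and C9-C3 have to be made, and C7-N6 and N2-C9 have to be broken. The six-membered ring of `FC(F)(F)[c:7]1nc[cH:9][n:2][n:6]1` carries the trifluoromethyl group on C7 and a hydrogen on C9, and these two carbons stand opposite each other across the ring. The alkyne `[CH:3]#[C:4]CCC(=O)OC` brings C4, which bears the chain ending in the ester group, and the terminal C3. N2 and N6, bonded to each other in the ring, leave as `N#N`, and the remaining atoms make up the new six-membered ring of `COC(=O)CC[c:4]1[cH:3][cH:9]cn[c:7]1C(F)(F)F`, in which C4 and C7 are neighbours. The step drawn here, read from left to right, is a Diels-Alder reaction of a triazine or pyridazine with an alkyne in which dinitrogen leaves in the same kinetic step. From the saddle point the path followed at this level leads down to the aromatic ring and dinitrogen and passes the bicyclic adduct's geometry without stopping at a minimum.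

The saddle point and the minima on both sides were optimised at B3LYP-D3(BJ)/def2-SVP in the gas phase, and each further level here is a single point on those structures. How high is the barrier at the geometry's own level? What does each further level give for the barrier and for the reaction energy, and how large is each shift?

From here on, unless the sentence names something else, read every energy as electronic energy at B3LYP-D3(BJ)/def2-SVP in the gas phase and every barrier as measured from the separated molecules. The geometry's own level yields a barrier of 16.3 kcal/mol at B3LYP-D3(BJ)/def2-SVP in the gas phase, in electronic energy, above the separated molecules. Across the whole step, the same level gives a -104.6 kcal/mol reaction energy at B3LYP-D3(BJ)/def2-SVP in the gas phase, in electronic energy, between the separate, relaxed molecules of the two sides.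

The first single point uses B3LYP/6-31G(d) and returns a barrier of 25.3 kcal/mol at B3LYP/6-31G(d)//B3LYP-D3(BJ)/def2-SVP in the gas phase, in electronic energy, above the separated molecules. For the whole step, it shows a -99.5 kcal/mol reaction energy at B3LYP/6-31G(d)//B3LYP-D3(BJ)/def2-SVP in the gas phase, in electronic energy, between the separate, relaxed molecules of the two sides. As for the shift, in electronic energy in the gas phase, the change from B3LYP-D3(BJ)/def2-SVP to B3LYP/6-31G(d)//B3LYP-D3(BJ)/def2-SVP raises the barrier, counted from the separated molecules, by 9.0 kcal/mol.

The next single point yields a barrier of 14.2 kcal/mol at PBE0-D3(BJ)/def2-SVP//B3LYP-D3(BJ)/def2-SVP in the gas phase, in electronic energy, above the separated molecules. Its value for the whole step is a -105.7 kcal/mol reaction energy at PBE0-D3(BJ)/def2-SVP//B3LYP-D3(BJ)/def2-SVP in the gas phase, in electronic energy, between the separate, relaxed molecules of the two sides. As for its shift, in electronic energy in the gas phase, the change from B3LYP-D3(BJ)/def2-SVP to PBE0-D3(BJ)/def2-SVP//B3LYP-D3(BJ)/def2-SVP lowers the barrier, counted from the separated molecules, by 2.1 kcal/mol. The single point after that yields a barrier of 18.1 kcal/mol at PBE0-D3(BJ)/def2-TZVP//B3LYP-D3(BJ)/def2-SVP in the gas phase, in electronic energy, above the separated molecules. The whole step comes out as a -102.4 kcal/mol reaction energy at PBE0-D3(BJ)/def2-TZVP//B3LYP-D3(BJ)/def2-SVP in the gas phase, in electronic energy, between the separate, relaxed molecules of the two sides. Here, in electronic energy in the gas phase, the change from B3LYP-D3(BJ)/def2-SVP to PBE0-D3(BJ)/def2-TZVP//B3LYP-D3(BJ)/def2-SVP raises the barrier, counted from the separated molecules, by 1.8 kcal/mol.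

Two levels remain, each with a functional of its own. The single point at ωB97X-D/def2-SVP returns a barrier of 20.4 kcal/mol at ωB97X-D/def2-SVP//B3LYP-D3(BJ)/def2-SVP in the gas phase, in electronic energy, above the separated molecules. For the whole step, it shows a -106.3 kcal/mol reaction energy at ωB97X-D/def2-SVP//B3LYP-D3(BJ)/def2-SVP in the gas phase, in electronic energy, between the separate, relaxed molecules of the two sides. Its shift is stated plainly: in electronic energy in the gas phase, the change from B3LYP-D3(BJ)/def2-SVP to ωB97X-D/def2-SVP//B3LYP-D3(BJ)/def2-SVP raises the barrier, counted from the separated molecules, by 4.1 kcal/mol. The last single point, at M06-2X/def2-TZVP, yields a barrier of 22.4 kcal/mol at M06-2X/def2-TZVP//B3LYP-D3(BJ)/def2-SVP in the gas phase, in electronic energy, above the separated molecules. The whole step then stands at a -103.5 kcal/mol reaction energy at M06-2X/def2-TZVP//B3LYP-D3(BJ)/def2-SVP in the gas phase, in electronic energy, between the separate, relaxed molecules of the two sides. For this final case, in electronic energy in the gas phase, the change from B3LYP-D3(BJ)/def2-SVP to M06-2X/def2-TZVP//B3LYP-D3(BJ)/def2-SVP raises the barrier, counted from the separated molecules, by 6.1 kcal/mol.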